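The bonds to be made and broken, named by their atom labels, can be read from `C[C@@H:8]([CH3:1])[Se@@:4](c1ccc(C(F)(F)F)cc1)=[O:5]>>C[CH:8]=[CH2:1].FC(F)(F)c1ccc([Se:4][OH:5])cc1`. As drawn, from left to right, this step is a selenoxide syn elimination.

The starting material is one neutral molecule, and the whole change happens inside it. As drawn, Se4 carries three groups: O5, joined to it by a double bond; an aryl ring; and an isopropyl group, attached through its central carbon, C8. The aryl ring has a trifluoromethyl group para to Se4. C8 bears one hydrogen, an unlabelled methyl group and the labelled methyl carbon C1, and H1 is one of the three hydrogens on C1. Read along the bonds, the named atoms make a chain: H1 on C1, C1 on C8, C8 on Se4, Se4 on O5. H1 and O5 stand at its two ends. No formal charge is drawn on any atom.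

H1-C1 breaks and H1-O5 forms, which passes H1 from carbon to oxygen. C8-Se4 breaks, which takes the selenium off the carbon skeleton. No bond of the aryl ring, the trifluoromethyl group or the unlabelled methyl group changes. C1-C8 rises to a double bond. One molecule goes in and two come out: propene, in which C1 now bears two hydrogens and C8 bears one hydrogen and the methyl group; and a selenium compound in which Se4 holds the aryl ring and a single bond to O5, with the former H1 now on O5 as a hydroxyl hydrogen.

The geometries come from B3LYP-D3(BJ)/def2-SVP; the barriers, electronic energies in the gas phase, count from the reactant at its lowest located minimum. From M06-2X/def2-TZVP to ωB97M-V/def2-TZVP this step's barrier goes from 24.8 kcal/mol to 25.4 kcal/mol: by +0.6 kcal/mol. Its class, 35 steps computed alike, has a median of +0.9 kcal/mol for that change, with eight of ten from +0.4 kcal/mol to +1.1 kcal/mol: this step lies inside that span. Add the class's median to a barrier at M06-2X/def2-TZVP: in eight of ten or more of these steps the sum lay within 0.5 kcal/mol of the barrier at ωB97M-V/def2-TZVP; on a next step of the class allow for as much. On this step itself 24.8 kcal/mol with the median added gives 25.7 kcal/mol, 0.3 kcal/mol from the 25.4 kcal/mol at ωB97M-V/def2-TZVP: within that allowance; without the median added the miss is 0.6 kcal/mol; this step is one of the 35 steps counted.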